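`c1cc([C:7]#[N+:6][S-:2])ccc1C1CC1.Br[C:8]#[CH:3]`

A benzene ring on C7, a bromine on C8, a hydrogen on C3: that is what the drawing puts on the reacting carbons of `c1cc([C:7]#[N+:6][S-:2])ccc1C1CC1.Br[C:8]#[CH:3]>>Br[c:8]1[s:2][n:6][c:7](-c2ccc(C3CC3)cc2)[cH:3]1`. The step drawn here, read from left to right, is a 1,3-dipolar cycloaddition of a nitrile sulfide to an alkyne.

Taking the partners one at a time, the nitrile sulfide is the chain C7, N6, S2. C7 is triple-bonded to N6, N6 carries a formal plus charge, and S2 carries a formal minus charge and has N6 as its single neighbour. C7 holds the benzene ring directly. Para to that attachment, the benzene ring carries a cyclopropyl group, a ring of three carbons, and neither of these two rings is on the list of bonds that change.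

The alkyne is bromoacetylene, a molecule of four atoms: C8 and C3 are joined by a triple bond, C8 holds the bromine and C3 holds the hydrogen.

Two bonds form, both between the partners. C7-C3 joins the carbon that holds the benzene ring to the carbon that holds the hydrogen. S2-C8 joins the sulfur to the carbon that holds the bromine. C7-N6 and C3-C8, triple bonds as drawn in the reactants, both stand as bonds of the new ring in the product.

The product `Br[c:8]1[cH:3][c:7](-c2ccc(C3CC3)cc2)[n:6][s:2]1` has a new five-membered ring, an isothiazole, made of one sulfur, one nitrogen and three carbons. In it C8 bears the bromine and S2 as neighbours, C3 bears the hydrogen, and C7 bears the benzene ring, and the formal charges on N6 and S2 are gone.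

Both barriers are electronic energies in the gas phase, counted from the separated molecules, on geometries from B3LYP-D3(BJ)/def2-SVP. At B3LYP-D3(BJ)/def2-SVP this step's barrier is 8.1 kcal/mol, at B3LYP-D3(BJ)/def2-TZVP 10.0 kcal/mol: a move by +1.9 kcal/mol. In its class, 298 steps computed alike, the same change comes to +2.4 kcal/mol in the median and to between +1.8 kcal/mol and +3.4 kcal/mol in eight of ten: this step lies inside that span. A next step of this class computed alike: its barrier at B3LYP-D3(BJ)/def2-SVP plus the class's median, give or take 1.0 kcal/mol, is what to expect at B3LYP-D3(BJ)/def2-TZVP: it held in eight of ten or more of these steps. Tried on this step: 10.5 kcal/mol expected, 10.0 kcal/mol found at B3LYP-D3(BJ)/def2-TZVP: off by 0.5 kcal/mol, inside the allowance.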